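For the step `[H]/N=[C:4](/[O:6][C:9]#N)[O:2]C>>C[O:2][C:9]#N.N=[C:4]=[O:6]`, which bonds are made and broken, and how high is the barrier?

O2-C9 forms, O6-C9 breaks and C4-O2 breaks, while C4-O6 rises to a double bond. In this step, as in every member of its class, a carbon-oxygen bond forms, two carbon-oxygen bonds break and a carbon-oxygen single bond becomes a double bond; the members are steps that start from one molecule, all from two public data sets and recomputed here. In the steps of one class the same bonds change and the same ones share an atom; the members have at most 10 non-hydrogen atoms.

The reactant is one open-chain molecule, and the drawing shows no ring in it. Its centre is C4, a carbon with three neighbours: a nitrogen joined by a double bond and carrying one hydrogen, and the two oxygens O2 and O6, each joined by a single bond. O2 carries a methyl group on its other side. O6 carries the cyano group on its other side, and it is bonded there through C9, the cyano carbon, which has a triple bond to its own nitrogen. The four reacting atoms are the two carbons C4 and C9 and the two oxygens O2 and O6. At the saddle point they form a ring of four atoms. C9 starts with O6 as its oxygen partner and ends with O2. One molecule gives two. In the first product, methyl cyanate, O2 bears the methyl group and the new bond to C9. In the second, isocyanic acid, C4 bears two double bonds, one to the nitrogen and one to O6.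

B3LYP-D3(BJ)/def2-SVP, gas phase, for energies, geometries and harmonic frequencies alike; in this class one molecule passes through the saddle point, and both barriers count from the minimum at the reactant end of the path. Zero-point energy is what a molecule's vibrations keep at absolute zero; a barrier takes in its change from starting point to saddle point. With zero-point energy the barrier of this step reads 55.3 kcal/mol, in electronic energy 57.5 kcal/mol: they differ by the correction, -2.2 kcal/mol. 110 steps of the class are counted: their median correction is -2.7 kcal/mol, and four of five run from -3.4 kcal/mol to -1.6 kcal/mol; this step's correction lies inside that range. The rule to carry over: electronic barrier less 2.7 kcal/mol gives the barrier with zero-point energy, within 1.1 kcal/mol for at least four in five counted steps. Here: 54.8 kcal/mol with the median correction, 55.3 kcal/mol by the calculation: 0.5 kcal/mol apart, inside the margin.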